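On seeing `[CH2:5]=[CH:8]/[CH:9]=[CH:3]\[C:6](=[O:4])[Si](OC)(OC)OC`, the forecaster thought at once of a ring closure along one unbroken conjugated chain. The chain as drawn runs from the carbonyl oxygen O4 through the carbonyl carbon C6, then through C3, C9 and C8 to the terminal methylene carbon C5. The trimethoxysilyl group sits on C6, and every other carbon of the chain carries only hydrogen. The product `CO[Si](OC)(OC)[C:6]1=[CH:3][CH:9]=[CH:8][CH2:5][O:4]1` is a six-membered ring holding one oxygen. To get there, C5-O4 forms. C5-C8 drops to a single bond and C8-C9 rises to a double bond. C9-C3 drops to a single bond and C3-C6 rises to a double bond. C6-O4 drops to a single bond. No bond breaks.

The forecaster reasoned that the double bond drawn cis in the middle of the chain would bring the two ends within reach once the chain curled up. It expected the silyl group to matter only slightly for the barrier, since it thought charge separation would stay small in a closure of this kind. The bare methylene end was expected to keep the cost at the new bond down. For the height of the barrier, the forecaster argued that the reactant would have to pay for curling up and for giving away some of its carbonyl conjugation, and that the cyclic arrangement at the top would pay part of this back. It assumed that the closure would release or cost almost nothing in energy, so it expected a transition state roughly midway between the two sides. For the new bond, the forecaster reasoned that carbon and oxygen make shorter bonds than two carbons do, so the gap at the top should be shorter than in an all-carbon closure.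

Now to the calculation, starting with geometry. The optimised saddle point has C5-O4 measuring 2.02 Å at the transition state, against C5-O4 measuring 1.43 Å at the product end of the path. On that distance, the blind forecast of 2.05 Å for C5-O4 at the transition state was 0.03 Å too long, which counts as a hit.

Next comes the question of how far the electrons have moved by then. A word on the terms: charges are IAO charges and bond orders are Wiberg bond orders in the IAO basis, at B3LYP-D3(BJ)/def2-SVP. The new bond shows a C5-O4 bond order of 0.37 at the transition state, and C5-O4 has made 35% of its change in bond order. Going round the chain, one pair of carbon-carbon bonds stands at a C5-C8 bond order of 1.45 and a C9-C3 bond order of 1.41. The other pair stands at a C8-C9 bond order of 1.41 and a C3-C6 bond order of 1.31. The carbonyl keeps a C6-O4 bond order of 1.51. As to how the changes are spread out, along the path the bonds change in one stage. The ends of the chain can be followed by their charges as well. The calculation finds C5 with a charge of -0.24 e at the reactant end of the path and C5 with a charge of -0.13 e at the transition state. For the oxygen it has O4 with a charge of -0.42 e at the reactant end of the path and O4 with a charge of -0.38 e at the transition state. Where the saddle point lies along the path: the blind forecast that the transition state would be central does not hold: this is an early transition state.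

That leaves the energies, and their convention has to be named once: energies are given in enthalpy at ωB97M-V/def2-TZVP//B3LYP-D3(BJ)/def2-SVP in the gas phase, unless something else is named, and a barrier is counted from the reactant at its lowest located minimum. The ring closure comes with a -7.8 kcal/mol reaction energy in enthalpy between the separate, relaxed molecules of the two sides at ωB97M-V/def2-TZVP//B3LYP-D3(BJ)/def2-SVP in the gas phase. At this level, the closure releases more energy than the forecaster had assumed. A surrounding medium was tried too: going from the gas phase to the SMD (solvation model based on density) continuum model of toluene at B3LYP-D3(BJ)/def2-SVP, in electronic energy, moves the barrier, counted from the reactant at its lowest located minimum, by 0.1 kcal/mol, which counts as about the same. Likewise, going from the gas phase to the SMD (solvation model based on density) continuum model of acetonitrile at B3LYP-D3(BJ)/def2-SVP, in electronic energy, moves the barrier, counted from the reactant at its lowest located minimum, by 0.1 kcal/mol, which counts as about the same. Other functionals were put on the same structures, among them one that yields a barrier of 13.3 kcal/mol in enthalpy above the reactant at its lowest located minimum at PBE0-D3(BJ)/def2-TZVP//B3LYP-D3(BJ)/def2-SVP in the gas phase. Another yields a barrier of 16.9 kcal/mol in enthalpy above the reactant at its lowest located minimum at ωB97X-D/6-311+G(d,p)//B3LYP-D3(BJ)/def2-SVP in the gas phase. The climb from the open dienone to the saddle point comes out as a barrier of 15.9 kcal/mol in enthalpy above the reactant at its lowest located minimum at ωB97M-V/def2-TZVP//B3LYP-D3(BJ)/def2-SVP in the gas phase. The blind forecast of 25.0 kcal/mol for the barrier in enthalpy above the reactant at its lowest located minimum at ωB97M-V/def2-TZVP//B3LYP-D3(BJ)/def2-SVP in the gas phase was 9.1 kcal/mol too high.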